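`C[O:8][C:4][CH2:9]c1ccc(C(F)(F)F)cc1`

In the reactant, the carbon C4 has two neighbours: O8, the oxygen of a methoxy group, and C9. The adjacent carbon C9 carries H9, a second hydrogen and a benzene ring, and that ring bears a trifluoromethyl group para to C9. C4 has no hydrogen on it as drawn, while C9 has two. The reaction as drawn is `C[O:8][C:4][CH2:9]c1ccc(C(F)(F)F)cc1>>C[O:8]/[CH:4]=[CH:9]/c1ccc(C(F)(F)F)cc1`. The step drawn here, read from left to right, is a 1,2-shift of hydrogen in a singlet carbene. On the right-hand side, C4 has three neighbours, O8, C9 and the former H9, and C9 keeps its second hydrogen and the ring. The benzene ring and its trifluoromethyl group are drawn alike on both sides, and the methyl group stays on O8. Reading the two sides against each other, H9-C4 forms, H9-C9 breaks, and C9-C4 rises to a double bond. The atom that travels is H9, and it travels between two carbons that are directly bonded to each other. The atoms to follow along the path are H9, C9 and C4.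

Energies and bond orders now enter the account. What follows is electronic energy at B3LYP-D3(BJ)/def2-SVP in the gas phase wherever nothing else is named, with each barrier counted from the minimum at the reactant end of the path. The charges are IAO charges and the bond orders are of Wiberg's kind, in the IAO basis. For H9 and its two carbon neighbours, at 3% of the stretch of the path in which the bonds change the electronic energy at B3LYP-D3(BJ)/def2-SVP in the gas phase is 3.7 kcal/mol above the minimum at the reactant end of the path, with H9-C4 at 1.89 Å (bond order 0.06), H9-C9 at 1.13 Å (0.85). Where does the transition state lie? The transition state comes at 57% of the stretch of the path in which the bonds change. How far have the forming and breaking bonds changed there? The two forming and breaking bonds have made 49% of their change in bond order at the transition state, on average: by that measure (under 40% early, over 60% late) it is central; where it lies on the way, in per cent of the stretch, is another measure. What do H9-C4 and H9-C9 look like at the transition state? At 57% of the stretch of the path in which the bonds change the electronic energy at B3LYP-D3(BJ)/def2-SVP in the gas phase is 18.7 kcal/mol above the minimum at the reactant end of the path, with H9-C4 at 1.32 Å (bond order 0.45), H9-C9 at 1.33 Å (0.45). How high is the climb to the transition state? The calculation gives a barrier of 18.7 kcal/mol in electronic energy above the minimum at the reactant end of the path at B3LYP-D3(BJ)/def2-SVP in the gas phase. Beside it stands a barrier of 20.7 kcal/mol in electronic energy above the minimum at the reactant end of the path at ωB97M-V/def2-TZVP//B3LYP-D3(BJ)/def2-SVP in the gas phase. Beyond the transition state, the bonds to read are again H9-C4 and H9-C9, and at 92% of the stretch of the path in which the bonds change the electronic energy at B3LYP-D3(BJ)/def2-SVP in the gas phase is 4.9 kcal/mol below the minimum at the reactant end of the path, with H9-C4 at 1.15 Å (bond order 0.85), H9-C9 at 1.70 Å (0.07). At 92% of that stretch the path is not yet at its end: the energy there lies 50.7 kcal/mol above the minimum at the product end of the path. The step comes out with a reaction energy of -55.6 kcal/mol in electronic energy between the minima at the two ends of the path at B3LYP-D3(BJ)/def2-SVP in the gas phase.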